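`COC(=O)[C:7](C#N)=[N+:1]=[N-:5].C1CC1[C:6]#[CH:9]`

Start with what sits on the reacting atoms. On the diazo compound, C7 carries a methyl ester group and a cyano group, each joined through its carbon, and C7 has no hydrogen. On the alkyne, C6 carries a cyclopropyl group and C9 carries a hydrogen. The diazo compound is `COC(=O)[C:7](C#N)=[N+:1]=[N-:5]`, the alkyne is `C1CC1[C:6]#[CH:9]`, and the whole reaction as drawn is `COC(=O)[C:7](C#N)=[N+:1]=[N-:5].C1CC1[C:6]#[CH:9]>>COC(=O)[C@@:7]1(C#N)[N:1]=[N:5][C:6](C2CC2)=[CH:9]1`. As drawn, from left to right, this step is a 1,3-dipolar cycloaddition of a diazo compound to an alkyne.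

Along the diazo chain, C7 is double-bonded to N1 and N1 is double-bonded to N5, with a formal plus on N1 and a formal minus on N5. N5 is the terminal nitrogen and bears nothing else. The alkyne brings C6 and C9, joined by a triple bond. Pairing the ends: C7 meets C9, the alkyne carbon with the hydrogen, and N5 meets C6, the alkyne carbon with the cyclopropyl group. Two bonds form, C7-C9 and N5-C6. C7-N1 drops to a single bond, and C9-C6 drops to a double bond. N1 and N5 are doubly bonded on both sides of the arrow as drawn, so the drawing gives that link no change.

The product has a five-membered ring of C7, N1, N5, C6 and C9, with no formal charges left. C7 now has four single bonds, to the ester carbon, the cyano carbon, N1 and C9, and it is drawn as a stereocentre. C6 still bears the cyclopropyl group and C9 its hydrogen, now on a ring double bond.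

The geometries come from B3LYP-D3(BJ)/def2-SVP; the barriers, electronic energies in the gas phase, count from the separated molecules. This step's barrier is 23.8 kcal/mol at M06-2X/def2-TZVP and 21.5 kcal/mol at ωB97M-V/def2-TZVP: it moves by -2.3 kcal/mol. Eight of ten of the 226 steps of its class computed alike show a move between -2.4 kcal/mol and -1.4 kcal/mol, with a median of -1.9 kcal/mol: this step lies inside that span. In eight of ten or more of these steps the class's median, added to the barrier at M06-2X/def2-TZVP, gave the barrier at ωB97M-V/def2-TZVP to within 0.5 kcal/mol: on a next step of the class computed alike allow for that much. On this step itself 23.8 kcal/mol with the median added gives 21.9 kcal/mol, 0.4 kcal/mol from the 21.5 kcal/mol at ωB97M-V/def2-TZVP: within that allowance.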